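Which bonds have to be made and broken in this step, `O=c1o[cH:8][c:1](C(F)(F)F)[cH:3][cH:6]1.Br[C:2]#[CH:4]>>O=C1O[C@@H:8]2[C:1](C(F)(F)F)=[CH:3][C@H:6]1[C:2](Br)=[CH:4]2`?

As drawn, from left to right, this step is a Diels-Alder reaction of a 2-pyrone with an alkyne.

Two bonds have to be made: C6-C2 and C8-C4 are new on the product side, and each joins a ring carbon of the pyrone to a carbon of the alkyne. No single bond of either reactant breaks. C2-C4, a triple bond in the alkyne, is a double bond in the product. With the pyrone written in alternating bonds, C1-C8 and C6-C3 each drop to a single bond, and C3-C1 rises to a double bond.

The left side holds two molecules. The pyrone is a six-membered ring of the ring oxygen, the carbonyl carbon, C6, C3, C1 and C8. C8 carries hydrogen and is bonded to the ring oxygen; C6 carries hydrogen and is bonded to the carbonyl carbon; C1, the neighbour of C8, bears the trifluoromethyl group. The alkyne has bromine on C2 and hydrogen on C4. The right side holds one molecule, a bicyclic lactone with C6 and C8 as its bridgeheads, linked by three bridges of two atoms each.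

A reaction energy is the difference between the separate, relaxed molecules of the two sides; the comparison is of electronic energies in the gas phase; both levels are run on one set of geometries, from B3LYP-D3(BJ)/def2-SVP. This step's reaction energy is -43.9 kcal/mol at B3LYP-D3(BJ)/def2-SVP and -45.5 kcal/mol at ωB97M-V/def2-TZVP; that is a shift of -1.6 kcal/mol. In this class, with 389 steps counted, the same change of level shifts the reaction energy by -2.1 kcal/mol in the median, by -3.2 kcal/mol to -1.2 kcal/mol in eight of ten; this step, one of those counted, lies inside that span. For a further step in this class, take 2.1 kcal/mol off the value at B3LYP-D3(BJ)/def2-SVP, and the result estimates that step's reaction energy at ωB97M-V/def2-TZVP, allowing 1.1 kcal/mol, as far as that span reaches from the median; the margin is on the shift between the two levels alone, not on how accurate either level is. Worked on this step, -43.9 kcal/mol less 2.1 kcal/mol makes -46.0 kcal/mol; the value computed at ωB97M-V/def2-TZVP is -45.5 kcal/mol, 0.5 kcal/mol away, inside the margin.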